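The two reactions as drawn are `[CH3:3][OH:1].FC[CH:2]=[O:7]>>[CH2:3]=[O:1].FC[CH2:2][OH:7]` and `[CH3:3][OH:1].N#Cc1ccc(C[CH:2]=[O:7])cc1>>[CH2:3]=[O:1].N#Cc1ccc(C[CH2:2][OH:7])cc1`. Taken from left to right as drawn, the one reaction is an uncatalysed transfer of two hydrogens from an alcohol to a carbonyl group and so is the other.

What stays the same in both is methanol on the left-hand side and formaldehyde on the right-hand side. Beside methanol stands an aldehyde, and beside formaldehyde stands the primary alcohol made from it. The bond changes are shared by the two reactions. The right-hand side has H3-C2 and H1-O7, which the left-hand side lacks, so the old aldehyde carbon C2 carries the former H3 and its oxygen O7 carries the former H1. Gone are C3-H3 and O1-H1, both from methanol. C3-O1 rises to a double bond, and C2-O7 drops to a single bond. The one group that changes is a fluorine in the fluoro member and a 4-cyanophenyl ring in the 4-cyanophenyl member. On both sides of each reaction, that group is attached to the methylene carbon next to C2, and this methylene carbon is an unreacting neighbour. Within the ring, the cyano group stands para to the methylene carbon.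

Gas phase and electronic energy are common to the four reaction energies; at neither level is a structure relaxed again: reactants and products stand as optimised at B3LYP-D3(BJ)/def2-SVP; both reaction energies are defined alike: the difference between the separate, relaxed molecules of the two sides, with the left-hand side subtracted; two reaction energies within 1.0 kcal/mol of each other are too close to call; otherwise the more negative one is named as the lower. At B3LYP/def2-SVP the reaction energy of the fluoro member is 0.5 kcal/mol and that of the 4-cyanophenyl member 3.5 kcal/mol: the fluoro member is lower in reaction energy by 3.0 kcal/mol. At B3LYP-D3(BJ)/def2-SVP, 0.1 kcal/mol is computed as the reaction energy of the fluoro member, 2.6 kcal/mol as that of the 4-cyanophenyl member, so that the fluoro member lies 2.5 kcal/mol lower. Subtracting the fluoro member's reaction energy from the 4-cyanophenyl member's gives the energy of a formal exchange: the 4-cyanophenyl member's reaction forwards, the fluoro member's backwards. The step from B3LYP/def2-SVP to B3LYP-D3(BJ)/def2-SVP changes the reaction energy of the fluoro member by -0.4 kcal/mol and that of the 4-cyanophenyl member by -0.9 kcal/mol; the difference between the two changes by 0.5 kcal/mol, from +3.0 kcal/mol to +2.5 kcal/mol. The count for this class covers 249 pairs built from 225 reactions: 0.2 kcal/mol is the median size of a difference's change, 0.6 kcal/mol that of a reaction energy's shift; in eight pairs out of ten the change is 0.4 kcal/mol or less; of 162 pairs with a lower member at B3LYP/def2-SVP, that member is still the lower at B3LYP-D3(BJ)/def2-SVP in 152, the other one in none, and the call is too close in 10; this pair was itself counted. On a further pair from this class, take the difference at B3LYP-D3(BJ)/def2-SVP to be its value at B3LYP/def2-SVP: within 0.4 kcal/mol of that value eight times out of ten; the lower member stays the lower in 152 of 162 pairs that can be ranked; single reaction energies are shifted at least twice as much, 0.6 kcal/mol against 0.2 kcal/mol in the median; the 0.4 kcal/mol reflects how the differences scatter, not how accurate either level is. This pair: a change of 0.5 kcal/mol in the difference, outside the 0.4 kcal/mol that covers eight pairs in ten; the fluoro member stays the lower member, at B3LYP/def2-SVP and at B3LYP-D3(BJ)/def2-SVP.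

How often such an estimate holds was counted on some computed cases of the class; for further cases it may hold less often.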